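`COC(=O)[C:1]#[N+:3][S-:7].COC(=O)[C:8](C1CC1)=[O:5]`

The bonds at issue are C1-O5 and S7-C8, both of which have to be made in the reaction `COC(=O)[C:1]#[N+:3][S-:7].COC(=O)[C:8](C1CC1)=[O:5]>>COC(=O)[C:1]1=[N:3][S:7][C@:8](C(=O)OC)(C2CC2)[O:5]1`. No bond is drawn as breaking outright, and every atom of the two partners ends up in one molecule.

The partner `COC(=O)[C:1]#[N+:3][S-:7]` holds an unbranched chain of C1, N3 and S7. C1 is tied to N3 by a triple bond and bears an ester group, N3 carries a positive formal charge, and S7 stands at the end of the chain with a negative one. The partner `COC(=O)[C:8](C1CC1)=[O:5]` has a double bond between O5 and C8, and C8 bears a cyclopropyl ring and an ester group of its own.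

Across the arrow, O5-C8 drops to a single bond, C1-N3 is drawn as a double bond, and the formal charges on N3 and S7 are gone. The two ester groups stay untouched in the drawing, and so does the cyclopropyl ring. The product `COC(=O)[C:1]1=[N:3][S:7][C@:8](C(=O)OC)(C2CC2)[O:5]1` has a five-membered ring. That ring runs through C1, N3, S7, C8 and O5, and N3 and S7 stay bonded to each other, as do O5 and C8. C1 thus ends up bonded to N3, O5 and its ester carbon, and C8 to S7, O5, the cyclopropyl ring and its ester carbon.

The step drawn here, read from left to right, is a 1,3-dipolar cycloaddition of a nitrile sulfide to a carbonyl group.

Throughout, the level is B3LYP-D3(BJ)/def2-SVP in the gas phase, the energies are given in electronic energy and a barrier is counted from the complex of the two partners, unless something else is named. For the bonds, the bond orders are of Wiberg's kind, in the IAO basis and the charges are IAO charges.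

The reaction is followed here from the reactant end, with the distances C1-O5 and S7-C8 in view. 1% into the stretch of the path in which the bonds change, the electronic energy at B3LYP-D3(BJ)/def2-SVP in the gas phase stands at 5.3 kcal/mol above the complex of the two partners; C1-O5 is 2.40 Å long (bond order 0.05), S7-C8 is 3.06 Å long (0.06).

Where does the transition state lie? The transition state lies at 40% of the stretch of the path in which the bonds change.

And how high does it stand? The calculation finds a barrier that comes to 11.3 kcal/mol in electronic energy above the complex of the two partners at B3LYP-D3(BJ)/def2-SVP in the gas phase. Beside it stands a barrier that comes to 13.0 kcal/mol in electronic energy above the complex of the two partners at ωB97M-V/def2-TZVP//B3LYP-D3(BJ)/def2-SVP in the gas phase.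

How far have the two forming bonds come at the transition state? At the transition state the two forming bonds stand, on average, at 30% of their change in bond order; under 40% counts as early and over 60% as late, so it is early; the per cent of the stretch measures something else, the place on the way. The path has a single stage.

On the product side of the transition state, the atoms to look at are again C1 and O5, S7 and C8. 99% into the stretch of the path in which the bonds change, the electronic energy at B3LYP-D3(BJ)/def2-SVP in the gas phase stands at 16.0 kcal/mol below the complex of the two partners; C1-O5 is 1.37 Å long (bond order 1.01), S7-C8 is 2.05 Å long (0.80).

From the point at 99% of that stretch the energy has 4.2 kcal/mol yet to fall to the minimum at the product end of the path. Over the whole path, the step has a -20.2 kcal/mol reaction energy in electronic energy between the minima at the two ends of the path at B3LYP-D3(BJ)/def2-SVP in the gas phase. This step's reaction energy is better taken from ωB97M-V/def2-TZVP, which on the same geometries gives -31.3 kcal/mol.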